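`[CuH:4]<-1<-2(<-[P](C)(c3ccccc3[P]2(C)C)C)<-[CH:2](CN(C(C)=O)C2S[C@H](N(N=2)C(C)=O)/C=C/c2ccco2)=[CH2:1]1`

On both sides of the step, the chelating ligand stays on Cu4 through its two phosphorus atoms, and the side chain of the alkene passes through unchanged: a methylene carbon leads to an acetylated amide nitrogen, which sits on a heterocycle containing sulfur and two further nitrogens. That ring also carries an acetyl group, a stereocentre and a vinyl group ending in an oxygen-containing aromatic ring. The step is written as `[CuH:4]<-1<-2(<-[P](C)(c3ccccc3[P]2(C)C)C)<-[CH:2](CN(C(C)=O)C2S[C@H](N(N=2)C(C)=O)/C=C/c2ccco2)=[CH2:1]1>>[Cu:4]<-1([CH2:1][CH2:2]CN(C(C)=O)C2=NN([C@@H](S2)/C=C/c2ccco2)C(=O)C)<-[P](C)(c2c([P]1(C)C)cccc2)C`. The step is the shift of a hydride from copper to the inner carbon of a bound alkene. An arrow shows a ligand atom that lends electrons to the metal, and arrows from neighbouring carbons stand for one side-on hold. The ligands on Cu4 at the start include bis(dimethylphosphino)benzene. At the start, Cu4 also carries H4 and the alkene C1-C2, whose end carbon C1 is a methylene group. At the end, Cu4 is bonded to C1, and C2 carries the former H4 within a saturated chain. As drawn, C2-H4 forms, and Cu4-H4 and Cu4-C2 break. Which carbon of the alkene takes H4? The direction of addition was fixed by the drawing and not chosen by the calculation, and the direction with Cu4 on C2 is not part of this account. Does another reactive group of the molecule enter the account? No other reactive group of the molecule was tested. Which spin state describes the three points? The complex was computed as a singlet at all three points. Both energies and geometries come from a neural network potential named OrbMol v2; the potential was trained to reproduce ωB97M-V/def2-TZVPD, and geometries and energies carry a correction from a small network, which learned at that level from related steps but from none that leave copper on the end carbon. Cu4-H4 is 1.58 Å before the step and 1.63 Å at the saddle point, and Cu4-C2 is 2.12 Å before the step and 2.10 Å at the transition state. C2-H4 is 1.63 Å at the saddle, and C2-C1 goes from 1.37 Å before the step to 1.42 Å in the transition structure. Bond lengths at the end are not given, as too few were checked. Barriers are counted from the starting form, as gas-phase electronic energy. The path from the first minimum crosses a saddle point 10.0 kcal/mol above the start. One starting conformer stands behind the barrier. The second minimum sits 15.2 kcal/mol below the first, which gives a barrier that comes to 25.2 kcal/mol for the way back. Electronic energies contain no zero-point energy, and a hydrogen moves in this step. The earlier and later steps of the cycle were not computed.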